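Forecast first, before any number. The forecaster thought at once of an acyl shift: the carbonyl carbon would leave the ring carbon and settle on the imine nitrogen. Just to fix the atoms for myself, the reactant is `[H]/[N:8]=[CH:3]/[CH:5]1CN[C:4]1=O` and the product is `O=[C:4]1NC[CH:5]=[CH:3][NH:8]1`. As drawn, the reactant holds a four-membered lactam ring with an imine side chain on C5. The product is a six-membered ring in which the carbonyl carbon sits between two nitrogen atoms. N8-C4 forms. C4-C5 breaks. C3-C5 rises to a double bond, and N8-C3 drops to a single bond. The reacting atoms N8, C3, C5 and C4 make up a ring of four atoms at the transition state.

Now the reasoning behind the guesses. The forecaster pictured the lone pair on the imine nitrogen attacking the carbonyl carbon, and it reasoned that the pair released from the breaking bond would become the new double bond. The forecaster judged such a four-centre shift to be disfavoured by orbital symmetry, so it expected poor overlap of the migrating carbon with both ends at once. That should push the barrier up. The forecaster argued that the neighbouring amide nitrogen would make the carbonyl carbon a poorer target, and it thought the imine nitrogen would be a middling nucleophile. Against this, the forecaster expected a strong thermodynamic pull from opening the small ring and from building a cyclic urea next to an enamine. It reasoned that the new bond to nitrogen should be stronger than the carbon-carbon bond it replaces. Weighing the two sides, the forecaster guessed a barrier that would be high for a reaction with this much driving force.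

On geometry, the forecaster reasoned that the driving force could pull the saddle point toward the reactant side, but it expected the compact four-centre arrangement to stretch both partial bonds by about equal amounts. The forming bond was expected to be slightly the longer of the two. The guess for the look of the transition state was central.

Then the calculation, starting with geometry. For reference, the bond about to break starts from a C4-C5 distance of 1.57 Å at the reactant end of the path, and the bond being made ends at an N8-C4 distance of 1.39 Å at the product end of the path. At the optimised saddle point I note an N8-C4 distance of 2.10 Å at the transition state. On this forming bond: the forecast of 2.02 Å for N8-C4 came out 0.08 Å too short, which counts as a hit. The other partial bond of the four-atom ring shows a C4-C5 distance of 2.24 Å. The forecast of 1.98 Å for C4-C5 came out 0.26 Å too short. The guess that the forming bond would be slightly the longer does not hold: it is the shorter of the two.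

The saddle point carries a single imaginary frequency of 742i cm-1. Within that mode, N8-C4 makes up 62% of the stretching of the two forming and breaking bonds in the imaginary mode, and C4-C5 makes up 38% of the stretching of the two forming and breaking bonds in the imaginary mode.

A convention note before bond orders and charges: by bond order is meant the Wiberg bond order in the IAO basis, by charge the IAO charge, at B3LYP-D3(BJ)/def2-SVP. The two partial bonds come with a bond order of 0.28 for N8-C4 at the transition state and a bond order of 0.25 for C4-C5. The two bonds that only change order have a bond order of 1.31 for C3-C5 and a bond order of 1.52 for N8-C3. Measured as progress, N8-C4 stands at 25% of its change in bond order, while C4-C5 stands at 72% of its change in bond order. Put side by side, at the transition state, N8-C4 is less advanced than C4-C5. Also worth noting for the path as a whole: the path runs in one stage. Averaging the progress, on average the two forming and breaking bonds stand at 49% of their change in bond order at the transition state. As for where the saddle point lies, the blind forecast that the transition state would be central holds: the saddle point is central.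

Charges, each atom as a pair. The migrating carbon goes from C4 with a charge of 0.43 e at the reactant end of the path to C4 with a charge of 0.54 e at the transition state. The carbon it leaves goes from C5 with a charge of -0.18 e at the reactant end of the path to C5 with a charge of -0.34 e at the transition state. The nitrogen it moves to goes from N8 with a charge of -0.42 e at the reactant end of the path to N8 with a charge of -0.54 e at the transition state.

Energies come at the end of these notes. Convention: what follows is electronic energy at ωB97M-V/def2-TZVP on geometries from B3LYP-D3(BJ)/def2-SVP in the gas phase wherever nothing else is named, with each barrier counted from the minimum at the reactant end of the path. For the two ends of the path the computed result is a reaction energy in electronic energy between the minima at the two ends of the path at ωB97M-V/def2-TZVP//B3LYP-D3(BJ)/def2-SVP in the gas phase that comes to -26.1 kcal/mol. The climb to the saddle point comes out as a barrier of 54.9 kcal/mol in electronic energy above the minimum at the reactant end of the path at ωB97M-V/def2-TZVP//B3LYP-D3(BJ)/def2-SVP in the gas phase. Regarding that height, the blind forecast of 43.0 kcal/mol for the barrier in electronic energy above the minimum at the reactant end of the path at ωB97M-V/def2-TZVP//B3LYP-D3(BJ)/def2-SVP in the gas phase came out 11.9 kcal/mol too low.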